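`CC(C)Oc1cccc[c:1]1-[c:8]1[n:6][o:7][c:9](=O)[o:4]1`

The aryl ring is bound through C1 to C8, and the ring carbon next to C1 carries an isopropoxy group. C8 belongs to a five-membered ring that runs through N6, O7, C9 and O4. C9 also carries a carbonyl oxygen outside that ring, and N6 and O7 are joined by a single nitrogen-oxygen bond.

What happens to this ring? The step as drawn is `CC(C)Oc1cccc[c:1]1-[c:8]1[n:6][o:7][c:9](=O)[o:4]1>>CC(C)Oc1cccc[c:1]1[N:6]=[C:8]=[O:4].O=[C:9]=[O:7]`.

As drawn, from left to right, this step is a loss of carbon dioxide from a dioxazolone to an isocyanate (the Lossen type).

C1-N6 forms, and C1-C8, N6-O7 and C9-O4 break: one bond made, three lost. Carbon dioxide departs with C9 and O7, and the isocyanate keeps N6, C8 and O4 on the aryl ring.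

How hard should that be, judged from the structures alone? The forecaster pictured the aryl migration and all the cleavages as a single concerted event. The forecaster reasoned that such a rearrangement would be heavy in bond breaking. The forecaster reasoned that the ether group would make the aryl ring a better migrating group. The forecaster expected a strongly downhill reaction because very strong multiple bonds would replace a weak nitrogen-oxygen bond and an extra molecule would appear.

How high is the saddle point? Energies are given in electronic energy at ωB97M-V/def2-TZVP//B3LYP-D3(BJ)/def2-SVP in the gas phase, unless something else is named, and a barrier is counted from the reactant at its lowest located minimum. On that footing the calculation finds a 42.1 kcal/mol barrier in electronic energy above the reactant at its lowest located minimum at ωB97M-V/def2-TZVP//B3LYP-D3(BJ)/def2-SVP in the gas phase. The blind forecast of 32.0 kcal/mol for the barrier in electronic energy above the reactant at its lowest located minimum at ωB97M-V/def2-TZVP//B3LYP-D3(BJ)/def2-SVP in the gas phase was 10.1 kcal/mol too low.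

What does that number become in other kinds of energy? With the zero-point energy counted in, the saddle point stands at a 39.0 kcal/mol barrier in electronic energy with zero-point energy above the reactant at its lowest located minimum at ωB97M-V/def2-TZVP//B3LYP-D3(BJ)/def2-SVP in the gas phase. The enthalpy of activation is the difference in enthalpy between the saddle point and the reactant, the heat taken up in reaching the saddle point at constant pressure. Enthalpy gives a 39.7 kcal/mol barrier in enthalpy above the reactant at its lowest located minimum at ωB97M-V/def2-TZVP//B3LYP-D3(BJ)/def2-SVP in the gas phase. Free energy with harmonic modes comes out as a 38.0 kcal/mol barrier in free energy (harmonic, 1 atm) above the reactant at its lowest located minimum at ωB97M-V/def2-TZVP//B3LYP-D3(BJ)/def2-SVP in the gas phase. The change of standard state yields a 38.0 kcal/mol barrier in free energy (harmonic, 1 M) above the reactant at its lowest located minimum at ωB97M-V/def2-TZVP//B3LYP-D3(BJ)/def2-SVP in the gas phase. Low modes treated after Grimme bring a 38.3 kcal/mol barrier in free energy (low modes after Grimme, 1 atm) above the reactant at its lowest located minimum at ωB97M-V/def2-TZVP//B3LYP-D3(BJ)/def2-SVP in the gas phase. The same treatment with the other standard state ends at a 38.3 kcal/mol barrier in free energy (low modes after Grimme, 1 M) above the reactant at its lowest located minimum at ωB97M-V/def2-TZVP//B3LYP-D3(BJ)/def2-SVP in the gas phase.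

What do other levels make of the same structures? Keeping the structures of the saddle point and of the minima on both sides as B3LYP-D3(BJ)/def2-SVP gave them, the barrier in electronic energy above the reactant at its lowest located minimum in the gas phase is 39.0 kcal/mol at B3LYP-D3(BJ)/def2-SVP, 44.3 kcal/mol at M06-2X/6-311+G(d,p), 50.0 kcal/mol at M06-2X/6-31G(d), 43.3 kcal/mol at PBE0-D3(BJ)/def2-TZVP and 42.1 kcal/mol at ωB97M-V/def2-TZVP.

How far does each of these stand from the level that made the geometries? Going from B3LYP-D3(BJ)/def2-SVP to M06-2X/6-311+G(d,p)//B3LYP-D3(BJ)/def2-SVP, in electronic energy in the gas phase, raises the barrier, counted from the reactant at its lowest located minimum, by 5.3 kcal/mol. Going from B3LYP-D3(BJ)/def2-SVP to M06-2X/6-31G(d)//B3LYP-D3(BJ)/def2-SVP, in electronic energy in the gas phase, raises the barrier, counted from the reactant at its lowest located minimum, by 11.0 kcal/mol. Going from B3LYP-D3(BJ)/def2-SVP to PBE0-D3(BJ)/def2-TZVP//B3LYP-D3(BJ)/def2-SVP, in electronic energy in the gas phase, raises the barrier, counted from the reactant at its lowest located minimum, by 4.3 kcal/mol.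

Where does the step lead? The path ends with a -44.8 kcal/mol reaction energy in electronic energy between the minima at the two ends of the path at ωB97M-V/def2-TZVP//B3LYP-D3(BJ)/def2-SVP in the gas phase. Beside it stands a -50.2 kcal/mol reaction energy in electronic energy between the minima at the two ends of the path at B3LYP-D3(BJ)/def2-SVP in the gas phase. The final figure is a -41.5 kcal/mol reaction energy in electronic energy between the separate, relaxed molecules of the two sides at ωB97M-V/def2-TZVP//B3LYP-D3(BJ)/def2-SVP in the gas phase. The blind forecast of -55.0 kcal/mol for the reaction energy in electronic energy between the separate, relaxed molecules of the two sides at ωB97M-V/def2-TZVP//B3LYP-D3(BJ)/def2-SVP in the gas phase was 13.5 kcal/mol too low.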